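`C[C:3](=[CH2:9])[CH-:6][N+:4]#[C:2]c1ccc([N+](=O)[O-])cc1`

On the left of this drawing, a para-nitrophenyl group sits on C2 and a methyl group sits on C3: `C[C:3](=[CH2:9])[CH-:6][N+:4]#[C:2]c1ccc([N+](=O)[O-])cc1>>C[C:3]1=[CH:6][N:4]=[C:2](c2ccc([N+](=O)[O-])cc2)[CH2:9]1`. As drawn, from left to right, this step is a 1,5-electrocyclisation of a C-vinyl nitrile ylide. Which atoms carry what in the reactant? C2 is the carbon of a triple bond to N4, and N4 bears the formal positive charge. The other neighbour of N4 is C6, which bears one hydrogen and the formal negative charge. C6 is bonded to C3, and C3 holds a double bond to C9, a methylene end. Count along the open chain and you meet five atoms in this order: C2, N4, C6, C3, C9. Which bond is new? C2-C9 forms, and it joins the two ends of that chain. What else changes in the drawing? C3-C9 drops to a single bond, and C6-C3 rises to a double bond. C2-N4 is a triple bond on the left and a double bond on the right. The formal charges on N4 and C6 are gone from the product. The new bond closes a five-membered ring, in which C9 is the methylene carbon between C2 and C3.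

In this class one molecule passes through the saddle point; level, geometries and harmonic frequencies: B3LYP-D3(BJ)/def2-SVP, gas phase; both barriers count from the reactant at its lowest located minimum. To the electronic barrier is added the change in zero-point energy, the energy that a molecule's vibrations keep even at absolute zero. The electronic barrier of this step, 13.0 kcal/mol, becomes 12.6 kcal/mol with zero-point energy: the correction amounts to -0.4 kcal/mol. 73 steps of the class are counted: their median correction is -0.5 kcal/mol, and four of five run from -0.6 kcal/mol to -0.3 kcal/mol; this step's correction lies inside that range. A margin of 0.2 kcal/mol around the electronic barrier less 0.5 kcal/mol took in at least four in five of these steps: keep it for a further step. Checked on this step itself: 12.5 kcal/mol from the rule, 12.6 kcal/mol from the calculation, a distance of 0.1 kcal/mol, inside the margin.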